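`O=[C:7]1[CH:5]=[C:2](c2ccncc2)[C@@H:6]1F>>O=[C:7]=[CH:5]/[C:2](c1ccncc1)=[CH:6]\F`

`O=[C:7]1[CH:5]=[C:2](Oc2ccccc2)[C@H:6]1F>>O=[C:7]=[CH:5]/[C:2](Oc1ccccc1)=[CH:6]\F`

As drawn, from left to right, either reaction is an electrocyclic ring opening of a cyclobutenone to a vinylketene.

Both reactions share the same core. Each reactant is a cyclobutenone, a four-membered carbon ring in which C7 carries the carbonyl oxygen, C5 bears a hydrogen and is double-bonded to C2, and C6, bearing a hydrogen and a fluorine, links C2 back to C7. In both reactions C7-C6 breaks, and no new connection between atoms forms. As drawn, C7-C5 rises to a double bond, C2-C6 rises to a double bond, and C5-C2 drops to a single bond. The one group that differs stands on C2. The 4-pyridyl member carries there a pyridine ring attached through the carbon opposite its nitrogen; the phenoxy member carries an oxygen that links C2 to a phenyl ring. C2 keeps all three of its neighbours, while both of its ring bonds change order, and it is directly bonded to C6, one end of the breaking bond. Each product is an open-chain vinylketene: C7 is double-bonded to its oxygen and to C5, C5 is bonded to C2, and C2, with the group of its member still attached, is double-bonded to C6, which keeps its fluorine.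

The barriers are given in electronic energy, all of them at B3LYP-D3(BJ)/def2-SVP; the two barriers have the same kind of zero: the reactant at its lowest located minimum; each structure is the one optimised in the gas phase, with the solvent model added by a single-point calculation; at 1.0 kcal/mol or less a gap counts as too close to call. The 4-pyridyl member comes to a barrier of 33.8 kcal/mol in the gas phase, the phenoxy member to one of 31.9 kcal/mol: the phenoxy member has the lower barrier, by 1.9 kcal/mol. In a conductor-like polarizable continuum model of acetonitrile one finds a barrier of 35.2 kcal/mol for the 4-pyridyl member and of 33.1 kcal/mol for the phenoxy member; between the two lies a gap of 2.1 kcal/mol, the phenoxy member being the lower. Set against the gas phase, the conductor-like model of acetonitrile moves the 4-pyridyl member's barrier by +1.4 kcal/mol and the phenoxy member's by +1.2 kcal/mol; taken as the phenoxy member's barrier less the 4-pyridyl member's, the gap is -1.9 kcal/mol in the gas phase and -2.1 kcal/mol in the conductor-like model of acetonitrile, a move of 0.2 kcal/mol. For the 350 pairs counted in this class, which 307 reactions make up, by size, the median move is 1.4 kcal/mol for a barrier and 0.4 kcal/mol for a gap, and eight gaps of ten move by 0.7 kcal/mol or less; of the 237 pairs whose gap is called in the gas phase, the order in the conductor-like model of acetonitrile is the same in 213, the reverse in none and too close to call in 24; this pair is among those counted. When a further pair of the class is taken up, carry the gap over from the gas phase to the conductor-like model of acetonitrile unchanged and allow 0.7 kcal/mol, which covers eight cases of ten; the barriers themselves move at least twice as far: 1.4 kcal/mol in the median against 0.4 kcal/mol; how true the continuum model is lies outside these numbers. The gap of this pair moves by 0.2 kcal/mol, which lies within the 0.7 kcal/mol that covers eight cases of ten; the phenoxy member has the lower barrier in the gas phase and in the conductor-like model of acetonitrile alike: the order holds.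

How often such an estimate holds was counted on some computed cases of the class; for further cases it may hold less often.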